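In `COc1ccc(-[c:9]2[n:4][n:5](C)[c:2](=O)[o:8]2)cc1>>COc1ccc([C:9]#[N+:4][N-:5]C)cc1.O=[C:2]=[O:8]` the groups on the reacting atoms can be read straight off the drawing: a benzene ring sits on C9, with a methoxy group para to that carbon, a methyl group sits on N5, and an exocyclic carbonyl oxygen sits on C2. The step drawn here, read from left to right, is a loss of carbon dioxide from a 1,3,4-oxadiazol-2(3H)-one to a nitrile imine. One molecule stands on the left of the arrow and two on the right. The reactant, `COc1ccc(-[c:9]2[n:4][n:5](C)[c:2](=O)[o:8]2)cc1`, holds a five-membered ring of two carbons, two nitrogens and one oxygen. Going around it, C9 is bonded to N4, N4 to N5, N5 to C2, C2 to O8, and O8 back to C9. N4 and O8 carry no substituent, and each has just its two ring neighbours. N5 has three neighbours, namely N4, C2 and its methyl carbon; C9 likewise has three, namely N4, O8 and the benzene ring carbon. No formal charge appears anywhere in the reactant as drawn.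

Two bonds of the ring break, C9-O8 and N5-C2. These two bonds share no atom: on one side of the ring C2-O8 lies between them, and on the other side N4 lies between C9 and N5. Cutting both divides the five ring atoms into two sets, C2 with O8 and C9 with N4 and N5. C2-O8 rises to a double bond, and C2 then bears two double bonds to oxygen, which is the carbon dioxide `O=C=O`. The other product, `C[N-:5][N+:4]#[C:9]c1ccc(OC)cc1`, is open-chain at the reacting atoms: C9-N4 is drawn there as a triple bond, N4 bears a formal positive charge, and N5, bonded to N4 and its methyl group, bears a formal negative charge. The benzene ring, the methoxy group and the methyl group stand on both sides of the arrow with their bonds as drawn.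

Counted from the reactant at its lowest located minimum; in this class one molecule passes through the saddle point; all at B3LYP-D3(BJ)/def2-SVP, geometries and harmonic frequencies too, as an ideal gas at 298.15 K and 1 atm. The Gibbs free energy of activation is the electronic barrier plus the changes in zero-point energy and thermal enthalpy, plus the entropy term, which is minus the temperature times the change in entropy. This reaction's barrier: 53.3 kcal/mol in electronic energy, 48.9 kcal/mol in free energy; the correction is -4.4 kcal/mol. The entropy term alone comes to -2.0 kcal/mol: a single molecule keeps its translation and nearly all its rotation on the way to the saddle point. 83 reactions counted for the class: a median correction of -5.0 kcal/mol, four in five between -5.7 kcal/mol and -4.2 kcal/mol; here it lies inside that range. For a further reaction of the class: its electronic barrier less 5.0 kcal/mol, margin 0.8 kcal/mol: enough in at least four of five counted reactions. 53.3 kcal/mol less 5.0 kcal/mol leaves 48.3 kcal/mol; computed: 48.9 kcal/mol; the gap, 0.6 kcal/mol, lies inside the margin.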